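`Clc1ccc([N:1]=[N+:5]=[N-:2])cc1.O=C[CH:7]=[CH2:3]>>O=C[C@@H:7]1[N:1](c2ccc(Cl)cc2)[N:5]=[N:2][CH2:3]1`

`Clc1ccc([N:1]=[N+:5]=[N-:2])cc1.C[CH:7]=[CH2:3]>>C[C@H:7]1[N:1](c2ccc(Cl)cc2)[N:5]=[N:2][CH2:3]1`

Read from left to right, both reactions drawn here are of one class: each is a 1,3-dipolar cycloaddition of an azide to an alkene.

One change separates the two structures: the group on C7 is a formyl group in the formyl member and a methyl group in the methyl member. Everything else in the drawing is shared. The partner in both is para-chlorophenyl azide, a benzene ring with chlorine opposite the azide chain N1, N5, N2. N1 is the nitrogen on the ring, N5 the central one with the formal plus charge, N2 the terminal one with the formal minus charge. The alkene is acrolein in the formyl member and propene in the methyl member, with C7 as the substituted alkene carbon and C3 as the methylene end. In both reactions N1-C7 forms and N2-C3 forms, and no bond is drawn as breaking. N1-N5 drops to a single bond, and C7-C3 drops to a single bond. The changed group sits directly on C7, an atom that gains a bond. Each product is a triazoline: a five-membered ring of N1, N5, N2, C3 and C7, with a double bond between N5 and N2, the chlorophenyl ring on N1 and the formyl or methyl group on C7.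

All barriers here are electronic energies in the gas phase; two barriers that lie 1.0 kcal/mol or less apart count as too close to call; the energies at both levels rest on the geometries optimised at B3LYP-D3(BJ)/def2-SVP; the two barriers have the same kind of zero: the separated molecules.

For the formyl member the barrier at B3LYP-D3(BJ)/def2-SVP is 11.4 kcal/mol, for the methyl member it is 12.6 kcal/mol; the formyl member's is the lower by 1.2 kcal/mol.

The formyl member comes to a barrier of 15.5 kcal/mol at B3LYP-D3(BJ)/def2-TZVP, the methyl member to one of 16.0 kcal/mol; with 0.5 kcal/mol between the two, the barriers are too close to call.

With the change of level the formyl member's barrier moves by +4.1 kcal/mol and the methyl member's by +3.4 kcal/mol; with its sign, as the methyl member's barrier less the formyl member's, the gap reads +1.2 kcal/mol and then +0.5 kcal/mol: a move of 0.7 kcal/mol.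

Across 837 counted pairs of 758 reactions in this class, the sizes of the moves have these medians: 4.2 kcal/mol for a barrier, 0.5 kcal/mol for a gap; for eight of ten gaps the move is 1.0 kcal/mol or less; where the gap is called at B3LYP-D3(BJ)/def2-SVP, in 487 pairs, the order holds at B3LYP-D3(BJ)/def2-TZVP in 395, turns in none and is too close to call in 92; this pair is one of those counted.

As for a further pair of this class, take the gap at B3LYP-D3(BJ)/def2-SVP as the estimate of the gap at B3LYP-D3(BJ)/def2-TZVP, usually to within 1.0 kcal/mol; a barrier by itself moves by 4.2 kcal/mol in the median, at least twice as far as a gap (0.5 kcal/mol); none of these numbers says how accurate either level is.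

The gap of this pair moves by 0.7 kcal/mol, which lies within the 1.0 kcal/mol that covers eight cases of ten; the order of the two is called at B3LYP-D3(BJ)/def2-SVP and too close to call at B3LYP-D3(BJ)/def2-TZVP.

How often such an estimate holds was counted on some computed cases of the class; for further cases it may hold less often.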